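`CO[C:5]([O:7][CH2:8][C:2](c1ccc([N+](=O)[O-])cc1)=[CH2:6])=[S:3]`

Which bonds have to be made and broken here? You can read S3-C6 and O7-C8 off the reaction as drawn: `CO[C:5]([O:7][CH2:8][C:2](c1ccc([N+](=O)[O-])cc1)=[CH2:6])=[S:3]>>CO[C:5](=[O:7])[S:3][CH2:6][C:2](c1ccc([N+](=O)[O-])cc1)=[CH2:8]`. The step drawn here, read from left to right, is a concerted [3,3] rearrangement of an O-allylic thiono compound to the S-allylic thiolo compound.

Now look at the reactant, and start at C5. What does it carry? You find a methoxy group, a double bond to S3 and a single bond to O7. O7 is joined to the methylene carbon C8, and C8 to C2. What sits on C2? An aryl ring with a nitro group para to its point of attachment, and a double bond to C6, the terminal methylene carbon. S3 has C5 as its one neighbour in the reactant.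

What must change? S3-C6 forms and O7-C8 breaks. C5-O7 rises to a double bond, and S3-C5 drops to a single bond. C8-C2 rises to a double bond, and C2-C6 drops to a single bond. That leaves S3 as the link between C5 and C6 in the product, with C8 now the terminal methylene carbon. At the saddle point, the calculation has the reacting atoms in a ring of six atoms, in a chair shape.

Gas phase, electronic energies, barriers from the reactant at its lowest located minimum; the geometries come from B3LYP-D3(BJ)/def2-SVP. At M06-2X/def2-TZVP this step's barrier is 32.7 kcal/mol, at ωB97M-V/def2-TZVP 31.5 kcal/mol: a move by -1.2 kcal/mol. For that change the class's median is -1.1 kcal/mol over 201 steps computed alike; eight of ten lie between -1.5 kcal/mol and -0.6 kcal/mol; this step lies inside that span. The barrier at ωB97M-V/def2-TZVP of a next step computed alike is estimated by its barrier at M06-2X/def2-TZVP with the class's median added, give or take 0.5 kcal/mol: of the steps counted, eight of ten or more bear that out. This step itself: 32.7 kcal/mol at M06-2X/def2-TZVP against 31.5 kcal/mol at ωB97M-V/def2-TZVP, 1.2 kcal/mol apart; with the median added 31.6 kcal/mol, 0.1 kcal/mol apart: within the allowance. This step belongs to the 201 steps counted.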